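Start with what sits where on the drawing. In `C[C:8](F)=[C:2]=O` the carbon C8 carries a fluorine and a methyl group, and it is double-bonded to C2, which in turn is double-bonded to an oxygen: that makes this partner a ketene. In `[O:7]=[CH:6]C(F)F` the aldehyde carbon C6 carries a hydrogen and the difluoromethyl group, and O7 is its carbonyl oxygen. So one partner brings a fluorine right on a reacting carbon, and the other brings two fluorines one carbon away from a reacting carbon.

The product `C[C@:8]1(F)[C:2](=O)[O:7][C@H:6]1C(F)F` is a four-membered lactone. To get there, C8-C6 forms and C2-O7 forms. C8-C2 drops to a single bond and C6-O7 drops to a single bond. In the drawn product C8 keeps its fluorine and its methyl group, C6 keeps its hydrogen and its difluoromethyl group, and C2 keeps its oxygen as the lactone carbonyl. Both C8 and C6 are drawn as stereocentres.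

What should happen, going by these structures alone? The forecaster pictured C2 as the electrophilic site and C8 as the nucleophilic end. It reasoned that the lone pair of O7 would add to C2 and that C8 would then swing in to close the ring at C6. The forecaster guessed that C2-O7 would change before C8-C6. It expected the carbon-oxygen bond to be largely formed before the carbon-carbon bond began to develop. The forecaster expected a path in two stages through a single saddle. The forecaster expected a central transition state with one bond partly formed and the other still long. The forecaster thought the fluorine on C8 would help the attack at C2. It thought the difluoromethyl group would make the attack by O7 harder by depleting the lone pairs of O7. It guessed a figure for the barrier from these two opposing effects.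

Now the calculation. The level is B3LYP-D3(BJ)/def2-SVP in the gas phase and the energies are given in electronic energy, unless something else is named; a barrier is counted from the complex of the two partners. The bond orders are of Wiberg's kind, in the IAO basis.

The place to look is the pair of atoms in each new contact, C8 with C6 and C2 with O7. At 25% of the stretch of the path in which the bonds change the electronic energy at B3LYP-D3(BJ)/def2-SVP in the gas phase is 20.6 kcal/mol above the complex of the two partners, with C8-C6 at 2.50 Å (bond order 0.20), C2-O7 at 1.82 Å (0.37).

Where is the top of the path? The transition state comes at 28% of the stretch of the path in which the bonds change. For the height of that saddle the calculation gives a 20.7 kcal/mol barrier in electronic energy above the complex of the two partners at B3LYP-D3(BJ)/def2-SVP in the gas phase. Beside it stands a 24.1 kcal/mol barrier in electronic energy above the complex of the two partners at ωB97M-V/def2-TZVP//B3LYP-D3(BJ)/def2-SVP in the gas phase. On the height, the blind forecast of 28.0 kcal/mol for the barrier in electronic energy above the complex of the two partners at B3LYP-D3(BJ)/def2-SVP in the gas phase lies 7.3 kcal/mol over the calculated value. As for the place of the saddle, the blind forecast that the transition state would be central does not hold: judged by how far the bond changes have come, the transition state is early.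

What do the same two contacts look like past the top? At 50% of the stretch of the path in which the bonds change the electronic energy at B3LYP-D3(BJ)/def2-SVP in the gas phase is 14.0 kcal/mol above the complex of the two partners, with C8-C6 at 2.25 Å (bond order 0.53), C2-O7 at 1.45 Å (0.82).

How far along the path does each new bond reach its midpoint? C2-O7 is half changed at 32% of the stretch of the path in which the bonds change, and C8-C6 is half changed at 44% of that stretch. For the sequence of the two bonds, the blind forecast that C2-O7 would change before C8-C6 along the path has the numbers leaning in its favour: they put C2-O7 ahead, though not by enough on every measure for a firm call. The forecast that the path would run in two stages does not hold: the path runs in one stage.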